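Two three-membered rings are joined in the reactant of `N1[C@@H:4]([C@@H:5]2O[CH2:2]2)[C@H:8]1[CH3:7]>>N([CH:4]1[CH2:2]O[CH2:5]1)[CH:8]=[CH2:7]`. One ring holds the nitrogen, C4 and C8. The other holds C5, the oxygen and C2. C4 is bonded to C5, and C8 carries the methyl carbon C7, with H7 among its hydrogens. On the right of the arrow, a four-membered ring of C4, C2, the oxygen and C5 stands with the nitrogen on C4, and that nitrogen carries a vinyl group of C8 and C7. The former H7 now sits on C5. So C5-H7 and C4-C2 form, while C7-H7, C8-C4 and C5-C2 break, and C7-C8 rises to a double bond.

What should happen, looking at these structures alone? The forecaster reasoned that the nitrogen lone pair would trigger the step by pushing open C8-C4. It argued that C4 would then become electron-poor and draw C2 across from C5, so C4-C2 should form only after C8-C4 had broken. H7 should then move from C7 to C5 as a hydride. The forecaster argued that so many bond changes in one step would collect much charge separation, and that the two released rings should limit the barrier. The forecaster judged the transition state to be late because the ring closure and the hydride shift should finish on the downhill side. It pictured a path in two stages that would run from opening of the nitrogen ring to the coupled shift of C2 and H7.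

Now the path itself. Here energies are given in electronic energy at B3LYP-D3(BJ)/def2-SVP in the gas phase, unless something else is named, and a barrier is counted from the minimum at the reactant end of the path. Throughout, by bond order is meant the Wiberg bond order in the IAO basis.

Take the pairs C5 and H7, C4 and C2, then the bonds that must go. At 4% of the stretch of the path in which the bonds change the electronic energy at B3LYP-D3(BJ)/def2-SVP in the gas phase is 52.4 kcal/mol above the minimum at the reactant end of the path, with C5-H7 at 2.17 Å (bond order 0.02), C4-C2 at 2.17 Å (0.05), C7-H7 at 1.10 Å (0.93), C8-C4 at 1.60 Å (0.88), C5-C2 at 1.63 Å (0.88).

Where does the transition state lie? The transition state lies at 49% of the stretch of the path in which the bonds change. The blind forecast that the transition state would be late does not hold: the several forming and breaking bonds have made 38% of their change in bond order at the transition state, on average: by that measure (under 40% early, over 60% late) it is early; where it lies on the way, in per cent of the stretch, is another measure.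

How high is that point? The calculation gives a 97.5 kcal/mol barrier in electronic energy above the minimum at the reactant end of the path at ωB97M-V/def2-TZVP//B3LYP-D3(BJ)/def2-SVP in the gas phase. Beside it stands a 91.8 kcal/mol barrier in electronic energy above the minimum at the reactant end of the path at B3LYP-D3(BJ)/def2-SVP in the gas phase. The blind forecast of 60.0 kcal/mol for the barrier in electronic energy above the minimum at the reactant end of the path at B3LYP-D3(BJ)/def2-SVP in the gas phase was 31.8 kcal/mol too low.

Do the bonds change together or one after the other? Along the path C8-C4 changes before C5-H7, and along the path C5-C2 changes before C7-H7. The blind forecast that the path would run in two stages does not hold: the path has a single stage. For the bonds at C4, the forecast that C8-C4 would change before C4-C2 along the path stays open: the calculation does not settle it.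

At which points of the stretch do the carbon-carbon bonds reach their midpoint? C5-C2 is half changed at 45% of the stretch of the path in which the bonds change, C8-C4 is half changed at 48% of that stretch, and C4-C2 is half changed at 51% of that stretch.

And the two bonds to H7? C7-H7 is half changed at 72% of that stretch, and C5-H7 is half changed at 73% of that stretch.

Now look at H7 between C7 and C5, and at the pairs C8 and C4, C5 and C2. At 100% of the stretch of the path in which the bonds change the electronic energy at B3LYP-D3(BJ)/def2-SVP in the gas phase is 29.2 kcal/mol above the minimum at the reactant end of the path, with C5-H7 at 1.10 Å (bond order 0.88), C4-C2 at 1.64 Å (0.94), C7-H7 at 1.83 Å (0.06), C8-C4 at 2.16 Å (0.04), C5-C2 at 1.95 Å (0.04).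

At 100% of that stretch the path is not yet at its end: the energy there lies 38.1 kcal/mol above the minimum at the product end of the path. The step as a whole has a reaction energy in electronic energy between the minima at the two ends of the path at B3LYP-D3(BJ)/def2-SVP in the gas phase that comes to -8.9 kcal/mol.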